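What the forecaster could see: the structures, the bonds that change, the level and the medium. What it could not see: any number from the calculation.

The step as drawn: `CN(C(=O)c1ccc(-c2ccc(C(F)(F)F)cc2)cc1)[C@H]1CCN(C(=O)N2CC[C@@H]([N:7](CCC[CH2:3][Br:5])CC3CCCCC3)C2)C1>>CN(C(=O)c1ccc(-c2ccc(C(F)(F)F)cc2)cc1)[C@H]1CCN(C(=O)N2CC[C@@H]([N+:7]3(CC4CCCCC4)CCC[CH2:3]3)C2)C1.[Br-:5]`

The change drawn is a displacement of bromide by an amine of the same chain, which closes a ring.

Reading the reactant, N7 carries three groups: a carbon of one pyrrolidine ring, a cyclohexylmethyl group and a four-carbon chain with Br5 on its terminal carbon C3. A urea carbonyl joins that pyrrolidine ring to a second one, and the far end of the molecule holds an amide and two linked benzene rings with a trifluoromethyl group. None of that far end appears among the bonds that change. Only two bonds do: N7-C3 forms and C3-Br5 breaks. The product side shows a new five-membered ring around a quaternary nitrogen, with a bromide anion beside it.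

Now the forecaster's reasoning. The forecaster reasoned that separating a cation from an anion in the gas phase would raise the barrier. The forecaster thought that a good leaving group on an open primary carbon would lower it. Closing a five-membered ring should also help, and the forecaster judged that few rotors would freeze. The groups on N7 were expected to cost something as the nitrogen becomes four-coordinate. The tether should also bend the attack away from a straight line, and that was expected to weaken the overlap somewhat.

For the geometry, the forecaster argued that C3-Br5 would have to stretch a long way for enough charge to develop in the gas phase. The N7-C3 bond was expected to be fairly advanced but clearly longer than a finished bond. The forecaster thought the closing ring and the groups on nitrogen would stretch it slightly.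

Both geometries and energies come from the neural network potential OrbMol v2.

For everything below, the scale is gas-phase free energy (low modes after Grimme, 1 atm and 298 K), from the starting minimum.

This ring closure carries a barrier of 25.4 kcal/mol. One initial conformer lies behind the barrier.

The blind forecast of 21.0 kcal/mol for the barrier lies 4.4 kcal/mol under the calculated value.

The overall step comes with a 6.4 kcal/mol reaction energy, between the path's two minima, where the products stay together as an ion pair.

Now the two changing bonds. The bond orders are Wiberg values, computed with GFN2-xTB.

The calculation returns a bond order of 0.35 for N7-C3 in the transition state and a bond order of 0.52 for C3-Br5.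

On to distances, with the forming bond. The product carries N7-C3 measuring 1.53 Å in the path's last minimum. Next comes an N7-C3 distance of 2.02 Å in the transition state.

The forecast of 2.05 Å for N7-C3 is 0.03 Å longer than the calculated value.

Then the breaking bond. The reactant has C3-Br5 measuring 1.95 Å in the path's first minimum. Beside it stands a C3-Br5 distance of 2.53 Å in the transition structure.

The guess of 2.60 Å for C3-Br5 is 0.07 Å longer than the calculated value. The potential mimics ωB97M-V with def2-TZVPD. The reaction energy is uphill only because nothing solvates the ions in the gas phase: in a polar solvent such a ring closure runs downhill, to the ammonium salt.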